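What could the forecaster see, and what not? It saw the drawn structures, the list of changing bonds, and the question. It saw no energy, no length, no bond order. I start from the same place.

The reactant is `C[C:1](C)([CH:2]=O)[CH2:9][O:5]N`. C1 is a quaternary carbon. It carries two methyl groups, the formyl carbon C2 and the methylene carbon C9. C9 is bonded to O5, and O5 carries the amino group. The products are `C[C:1](C)=[CH2:9]` and `N[O:5][CH:2]=O`. I read off the changes. C2-O5 forms. C1-C2 breaks. C9-O5 breaks. C1-C9 rises to a double bond. The atoms C1, C2, O5 and C9 close a ring of four atoms at the transition state. The formyl group moves from carbon to oxygen, and the alkene is set free.

Now the forecaster's reasoning. The forecaster reasoned that a ring of four reacting atoms is an awkward arrangement, so the barrier should be high. It thought the formyl carbonyl could take up some electron density while C2 changes partners. The amino group on O5 was thought to let that oxygen leave C9 and still catch C2. The forecaster argued that the two methyl groups on C1 would support the growing alkene and ease the carbon-carbon cleavage. To the forecaster these helps would take only a little off the barrier. For the geometry, it expected both partial bonds at O5 to be long and alike in length. The forecaster judged the reaction to be roughly thermoneutral, and it expected bond making and bond breaking to run in balance. The transition state should therefore lie about midway along the path.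

I go to the geometry. I take the new bond to begin with. In the optimised saddle point I find C2-O5 at 1.61 Å at the transition state. About this distance, the forecast of 1.90 Å for C2-O5 is 0.29 Å longer than the calculated value. For scale, the finished bond is C2-O5 at 1.34 Å at the product end of the path.

Next, the other bond at oxygen. It starts as C9-O5 at 1.41 Å at the reactant end of the path. The saddle point has C9-O5 at 1.97 Å at the transition state. The forecast of 1.95 Å for C9-O5 is 0.02 Å shorter than the calculated value and counts as a hit.

The carbon-carbon bond completes the ring. The calculation has C1-C2 at 1.53 Å at the reactant end of the path and then C1-C2 at 1.91 Å at the transition state.

How far has each bond come? I need a convention here: the bond orders are of Wiberg's kind, in the IAO basis and the charges are IAO charges, at B3LYP-D3(BJ)/def2-SVP. The ring shows C2-O5 with a bond order of 0.65 at the transition state, C1-C2 with a bond order of 0.48 and C9-O5 with a bond order of 0.34. The bond that becomes the alkene appears as C1-C9 with a bond order of 1.30. In terms of progress, C2-O5 has made 57% of its change in bond order. C1-C2 has made 50% of its change in bond order. C9-O5 has made 65% of its change in bond order. Across these bonds, the three forming and breaking bonds have made 57% of their change in bond order on average. The calculation also assigns a synchronicity of 0.94 at the transition state, and the path has a single stage. On the place of the saddle point along the path, the blind forecast that the transition state would be central holds: the transition state is central.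

Do the charges move? Carbon C2 goes from a charge of 0.28 e on C2 at the reactant end of the path to a charge of 0.33 e on C2 at the transition state. Oxygen goes from a charge of -0.33 e on O5 at the reactant end of the path to a charge of -0.31 e on O5 at the transition state.

Now energies. I fix the convention: the level is ωB97M-V/def2-TZVP//B3LYP-D3(BJ)/def2-SVP in the gas phase and the energies are given in electronic energy, unless something else is named; a barrier is counted from the minimum at the reactant end of the path. The two ends of the path are separated by a reaction energy of 0.1 kcal/mol in electronic energy between the minima at the two ends of the path at ωB97M-V/def2-TZVP//B3LYP-D3(BJ)/def2-SVP in the gas phase. How high is the climb? On the geometry's own level I get a barrier in electronic energy above the minimum at the reactant end of the path at B3LYP-D3(BJ)/def2-SVP in the gas phase that comes to 54.6 kcal/mol. A second functional returns a barrier in electronic energy above the minimum at the reactant end of the path at M06-2X/def2-TZVP//B3LYP-D3(BJ)/def2-SVP in the gas phase that comes to 60.2 kcal/mol. The reference value is a barrier in electronic energy above the minimum at the reactant end of the path at ωB97M-V/def2-TZVP//B3LYP-D3(BJ)/def2-SVP in the gas phase that comes to 58.5 kcal/mol. Set against that, the blind forecast of 50.0 kcal/mol for the barrier in electronic energy above the minimum at the reactant end of the path at ωB97M-V/def2-TZVP//B3LYP-D3(BJ)/def2-SVP in the gas phase lies 8.5 kcal/mol under the calculated value.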